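`C[C:8]#[N+:2][CH2-:7].CCC/[CH:5]=[CH:1]/C`

Two bonds to make, C8-C5 and C7-C1, and none drawn as breaking: `C[C:8]#[N+:2][CH2-:7].CCC/[CH:5]=[CH:1]/C>>CCC[C@@H:5]1[C:8](C)=[N:2][CH2:7][C@H:1]1C`. The step drawn here, read from left to right, is a 1,3-dipolar cycloaddition of a nitrile ylide to an alkene.

Reading the left side: C8 carries a methyl group and is joined to N2, and N2 is joined to the methylene end C7, with a formal plus on N2 and a formal minus on C7. In the alkene, C5 bears the propyl chain and C1 bears a methyl group. C8 ends up on the carbon with the propyl chain and C7 on the carbon with the methyl group, so a ring closes. The ring of the product has five atoms: C5, C8, N2, C7 and C1. C5-C1 drops to a single bond. Both formal charges are gone in the product, where C8 has a double bond to N2.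

Note for later: the saddle point and the minima on both sides were optimised at B3LYP-D3(BJ)/def2-SVP in gas phase, and every other level here is a single point on those geometries. What does each of the other levels do to the barrier? How high is the barrier at each one? And what is the reaction energy at each?

Unless something else is named, an energy here is an electronic energy at B3LYP-D3(BJ)/def2-SVP in the gas phase and a barrier is counted from the separated molecules.

Shifts come first. Two of the other levels share one basis set, so I take that pair to begin with. For the first of the pair, set against B3LYP-D3(BJ)/def2-SVP, B3LYP/6-31G(d)//B3LYP-D3(BJ)/def2-SVP raises the barrier, counted from the separated molecules, by 5.9 kcal/mol; both barriers are in electronic energy in the gas phase. For the second, set against B3LYP-D3(BJ)/def2-SVP, B3LYP-D3(BJ)/6-31G(d)//B3LYP-D3(BJ)/def2-SVP lowers the barrier, counted from the separated molecules, by 1.2 kcal/mol; both barriers are in electronic energy in the gas phase. Next is the level that keeps the geometry's functional and changes the basis set: set against B3LYP-D3(BJ)/def2-SVP, B3LYP-D3(BJ)/def2-TZVP//B3LYP-D3(BJ)/def2-SVP raises the barrier, counted from the separated molecules, by 1.7 kcal/mol; both barriers are in electronic energy in the gas phase. Then come two other functionals, one at a time. With the first of these, set against B3LYP-D3(BJ)/def2-SVP, M06-2X/def2-TZVP//B3LYP-D3(BJ)/def2-SVP raises the barrier, counted from the separated molecules, by 3.2 kcal/mol; both barriers are in electronic energy in the gas phase. With the second, set against B3LYP-D3(BJ)/def2-SVP, ωB97X-D/6-311+G(d,p)//B3LYP-D3(BJ)/def2-SVP raises the barrier, counted from the separated molecules, by 2.7 kcal/mol; both barriers are in electronic energy in the gas phase.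

Now the barriers themselves, with the geometry's own level in front and the others in the same order. For this step, on the geometries optimised at B3LYP-D3(BJ)/def2-SVP, the saddle point's and those of the minima on both sides, the barrier in electronic energy above the separated molecules in the gas phase comes to 6.1 kcal/mol at B3LYP-D3(BJ)/def2-SVP, 12.0 kcal/mol at B3LYP/6-31G(d), 4.9 kcal/mol at B3LYP-D3(BJ)/6-31G(d), 7.8 kcal/mol at B3LYP-D3(BJ)/def2-TZVP, 9.3 kcal/mol at M06-2X/def2-TZVP and 8.8 kcal/mol at ωB97X-D/6-311+G(d,p).

The reaction energies go in the same order. The geometry's own level has a -70.1 kcal/mol reaction energy in electronic energy between the separate, relaxed molecules of the two sides at B3LYP-D3(BJ)/def2-SVP in the gas phase. The next entry is a -64.7 kcal/mol reaction energy in electronic energy between the separate, relaxed molecules of the two sides at B3LYP/6-31G(d)//B3LYP-D3(BJ)/def2-SVP in the gas phase. Beside it stands a -73.5 kcal/mol reaction energy in electronic energy between the separate, relaxed molecules of the two sides at B3LYP-D3(BJ)/6-31G(d)//B3LYP-D3(BJ)/def2-SVP in the gas phase. The change of basis set brings a -65.4 kcal/mol reaction energy in electronic energy between the separate, relaxed molecules of the two sides at B3LYP-D3(BJ)/def2-TZVP//B3LYP-D3(BJ)/def2-SVP in the gas phase. The first of the other functionals brings a -73.3 kcal/mol reaction energy in electronic energy between the separate, relaxed molecules of the two sides at M06-2X/def2-TZVP//B3LYP-D3(BJ)/def2-SVP in the gas phase. The second brings a -78.1 kcal/mol reaction energy in electronic energy between the separate, relaxed molecules of the two sides at ωB97X-D/6-311+G(d,p)//B3LYP-D3(BJ)/def2-SVP in the gas phase.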